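`Cl[C:9]#[N+:3][N-:8]c1ccccc1.Fc1cc(F)cc([C:5]#[N:1])c1`

One group changes between my two reactions, and nothing else: the group on C5. In one member it is propyl, in the other 3,5-difluorophenyl. I write out the 3,5-difluorophenyl reaction: `Cl[C:9]#[N+:3][N-:8]c1ccccc1.Fc1cc(F)cc([C:5]#[N:1])c1>>Fc1cc(F)cc(-[c:5]2[n:8](-c3ccccc3)[n:3][c:9](Cl)[n:1]2)c1`. Beside it goes the propyl reaction: `Cl[C:9]#[N+:3][N-:8]c1ccccc1.CCC[C:5]#[N:1]>>CCC[c:5]1[n:8](-c2ccccc2)[n:3][c:9](Cl)[n:1]1`.

Both start from the same partner, `Cl[C:9]#[N+:3][N-:8]c1ccccc1`. I read it atom by atom. C9 carries the chlorine and is triply bonded to N3. N3 is bonded to N8, and N8 carries the phenyl ring. The other partner has C5 triply bonded to N1. Two bonds must form: C9-N1 and N8-C5. They close a five-membered ring of C5, N8, N3, C9 and N1.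

Where does the change sit? On C5 itself, an atom that gains a bond. N1, the neighbour of C5, gains the other new bond.

I write down what is open. What does the change do to the barrier? How far has each new bond come at the transition state? What charge sits on the reacting atoms? Where does each step end?

I start with the barrier, and I fix my convention here: unless something else is named, barriers are counted from the separated molecules and given in electronic energy, in the gas phase, at ωB97M-V/def2-TZVP//B3LYP-D3(BJ)/def2-SVP. Between these two members, going from the propyl member to the 3,5-difluorophenyl member lowers the barrier in electronic energy above the separated molecules at ωB97M-V/def2-TZVP//B3LYP-D3(BJ)/def2-SVP in the gas phase by 1.5 kcal/mol, from 6.9 kcal/mol to 5.4 kcal/mol.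

Now I go to the transition state of each member. I settle my terms for bonds and atoms there: the charges are IAO charges and the bond orders are of Wiberg's kind, in the IAO basis, at B3LYP-D3(BJ)/def2-SVP. On the place along the path, the transition state is early in both members.

I take N8-C5 now, the new bond at the changed atom. Then I take C9-N1, the new bond at its neighbour. For each I ask how far it has come in each member. I also ask what charge sits on C5, N8 and C9. The two members are about the same in the share of its change in bond order that C9-N1 has made, the share of its change in bond order that N8-C5 has made, the charge on C9, the charge on N8 and the charge on C5, all at the transition state.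

One reacting atom remains: N1, the neighbour of C5 and one end of C9-N1. The charge on N1 at the transition state of the 3,5-difluorophenyl member, -0.23 e, is more positive than that at the transition state of the propyl member, -0.26 e.

Where does each step end? Each product has the five-membered ring, with chlorine on C9, phenyl on N8 and the varied group on C5. The reaction energy in electronic energy between the separate, relaxed molecules of the two sides at ωB97M-V/def2-TZVP//B3LYP-D3(BJ)/def2-SVP in the gas phase for the propyl member, -87.0 kcal/mol, is higher than that for the 3,5-difluorophenyl member, -89.3 kcal/mol.

One more question: what do the barriers look like at the level that made the geometries? The barrier in electronic energy above the separated molecules at B3LYP-D3(BJ)/def2-SVP in the gas phase for the propyl member, 3.4 kcal/mol, is higher than that for the 3,5-difluorophenyl member, 1.0 kcal/mol.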